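What does "the barrier" mean for the step `C[Si](C)(C)[C@:9]1(C)[CH:5]=[CH:2][O:7]1>>C[Si](C)(C)/[C:9](C)=[CH:5]\[CH:2]=[O:7]`, and which numbers can stand under that name?

C9 carries a trimethylsilyl group and a methyl group, and its two remaining bonds go to O7 and C5. C5 and C2 each carry one hydrogen and share the drawn double bond, and C2 is bonded to O7. C9, C5, C2 and O7 make up a ring of four atoms. In the product that ring is open, and both groups still stand on C9. O7-C9 breaks, C5-C9 rises to a double bond, O7-C2 rises to a double bond, and C2-C5 drops to a single bond.

The step drawn here, read from left to right, is a four-electron ring opening of a 2H-oxete.

How high is the saddle point between these two structures, in which kind of energy, and counted from where? Barriers are counted from the reactant at its lowest located minimum; unless something else is named they are given in electronic energy, in the gas phase, at ωB97M-V/def2-TZVP//B3LYP-D3(BJ)/def2-SVP. On that convention the step has a 23.0 kcal/mol barrier in electronic energy above the reactant at its lowest located minimum at ωB97M-V/def2-TZVP//B3LYP-D3(BJ)/def2-SVP in the gas phase.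

The next kind of energy adds a vibrational term. Zero-point energy is the energy of vibration that every molecule retains in its lowest vibrational state. With this term, the step has a 21.4 kcal/mol barrier in electronic energy with zero-point energy above the reactant at its lowest located minimum at ωB97M-V/def2-TZVP//B3LYP-D3(BJ)/def2-SVP in the gas phase. What does the correction amount to on its own? Going from electronic energy to electronic energy with zero-point energy at B3LYP-D3(BJ)/def2-SVP in the gas phase lowers the barrier, counted from the reactant at its lowest located minimum, by 1.6 kcal/mol.

Enthalpy is the next kind on the ladder. Here the step has a 21.5 kcal/mol barrier in enthalpy above the reactant at its lowest located minimum at ωB97M-V/def2-TZVP//B3LYP-D3(BJ)/def2-SVP in the gas phase.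

The kind after that depends on two choices. In the harmonic treatment, the step has a 21.3 kcal/mol barrier in free energy (harmonic, 1 atm) above the reactant at its lowest located minimum at ωB97M-V/def2-TZVP//B3LYP-D3(BJ)/def2-SVP in the gas phase. The first choice concerns the low modes. Their separate treatment gives the step a 21.2 kcal/mol barrier in free energy (low modes after Grimme, 1 atm) above the reactant at its lowest located minimum at ωB97M-V/def2-TZVP//B3LYP-D3(BJ)/def2-SVP in the gas phase. The second choice concerns the standard state. With the other standard state, the harmonic treatment gives a 21.3 kcal/mol barrier in free energy (harmonic, 1 M) above the reactant at its lowest located minimum at ωB97M-V/def2-TZVP//B3LYP-D3(BJ)/def2-SVP in the gas phase. The treatment of the low modes, taken to that same standard state, gives a 21.2 kcal/mol barrier in free energy (low modes after Grimme, 1 M) above the reactant at its lowest located minimum at ωB97M-V/def2-TZVP//B3LYP-D3(BJ)/def2-SVP in the gas phase.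

From where is the barrier counted? Every value so far starts at the reactant at its lowest located minimum. The path of the step has a reactant end of its own, and a minimum stands there. Counted from that point, the step has a 23.0 kcal/mol barrier in electronic energy above the minimum at the reactant end of the path at ωB97M-V/def2-TZVP//B3LYP-D3(BJ)/def2-SVP in the gas phase.

Where does the step lead, once the saddle point is passed?

The step has a -28.3 kcal/mol reaction energy in electronic energy between the minima at the two ends of the path at B3LYP-D3(BJ)/def2-SVP in the gas phase.

It also has a -23.1 kcal/mol reaction energy in electronic energy between the minima at the two ends of the path at ωB97M-V/def2-TZVP//B3LYP-D3(BJ)/def2-SVP in the gas phase.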